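`C[BH-:9](C)[N+:4](C(F)(F)F)=[CH2:5]`

H9-C5 has to form and B9-H9 has to break in `C[BH-:9](C)[N+:4](C(F)(F)F)=[CH2:5]>>C[B:9](C)[N:4](C(F)(F)F)[CH3:5]`. The step drawn here, read from left to right, is a hydride shift from boron to carbon in the Lewis adduct of a borane and an imine. The step starts from the Lewis adduct of the borane and the imine, and the B-N bond stays; this calculation treats that adduct alone, in the gas phase.

Read the left side atom by atom. B9 carries two methyl groups and H9, and it is joined to N4. N4 carries the trifluoromethyl group, and it is joined by a double bond to the methylene carbon C5. The formal charges sit on two atoms of the adduct: minus on B9, plus on N4. On the right side neither atom carries a formal charge. B9 has three neighbours there, the two methyl groups and N4, and H9 is gone from it. C5 carries three hydrogens, one of them the former H9, and C5-N4 drops to a single bond. B9-N4 is drawn single on both sides. The two methyl groups on B9 and the trifluoromethyl group on N4 stand on both sides as drawn. Both B9 and C5 are neighbours of N4, and H9 is the one atom that moves between them.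

Three things stand open: the place of the transition state on the path, its height, and its share of the bond change. What follows is electronic energy at B3LYP-D3(BJ)/def2-SVP in the gas phase wherever nothing else is named, with each barrier counted from the minimum at the reactant end of the path. The bond orders are of Wiberg's kind, in the IAO basis and the charges are IAO charges.

The atoms to keep in view are H9 and its two partners, C5 and B9. 4% into the stretch of the path in which the bonds change, the electronic energy at B3LYP-D3(BJ)/def2-SVP in the gas phase stands at 17.0 kcal/mol above the minimum at the reactant end of the path; H9-C5 is 2.09 Å long (bond order 0.05), B9-H9 is 1.24 Å long (0.87).

Where does the transition state lie on this path? The transition state comes at 20% of the stretch of the path in which the bonds change. How high does it stand? The climb comes out as a barrier of 17.8 kcal/mol in electronic energy above the minimum at the reactant end of the path at B3LYP-D3(BJ)/def2-SVP in the gas phase. Beside it stands a barrier of 17.4 kcal/mol in electronic energy above the minimum at the reactant end of the path at ωB97M-V/def2-TZVP//B3LYP-D3(BJ)/def2-SVP in the gas phase. How much of the change in bond order has taken place there? The two forming and breaking bonds have made 14% of their change in bond order at the transition state, on average: by that measure (under 40% early, over 60% late) it is early; where it lies on the way, in per cent of the stretch, is another measure. Along the path the bonds change in one stage.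

Beyond the transition state, attention returns to H9, C5 and B9. 73% into the stretch of the path in which the bonds change, the electronic energy at B3LYP-D3(BJ)/def2-SVP in the gas phase stands at 11.8 kcal/mol below the minimum at the reactant end of the path; H9-C5 is 1.15 Å long (bond order 0.76), B9-H9 is 1.66 Å long (0.15). The point at 73% of that stretch is not the path's end: its energy stands 36.3 kcal/mol above the minimum at the product end of the path. For the whole step, the calculation gives a reaction energy of -48.1 kcal/mol in electronic energy between the minima at the two ends of the path at B3LYP-D3(BJ)/def2-SVP in the gas phase.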